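Which bonds have to be made and which broken, by atom label, in `C1C[N+:9]([O-:4])=[CH:5]C1.c1ccc([C:3](c2ccccc2)=[S:2])cc1>>c1ccc([C:3]2(c3ccccc3)[O:4][N:9]3CCC[C@@H:5]3[S:2]2)cc1`? As drawn, from left to right, this step is a 1,3-dipolar cycloaddition of a nitrone to a thiocarbonyl group. The other way round in which these two partners could join is not computed here, so this calculation says nothing on which way round is preferred.

The bonds to be made are C5-S2 and O4-C3. Nothing has to be broken outright: C5-N9 drops to a single bond, and S2-C3 drops to a single bond. On the left stand two separate molecules. The first, `[O-:4][N+:9]1=[CH:5]CCC1`, is a five-membered ring of N9, C5 and three methylene groups. N9 bears the formal positive charge and carries O4, which bears the formal negative charge. C5 is the one ring carbon in a double bond, and it carries one hydrogen. The second molecule, `[S:2]=[C:3](c1ccccc1)c1ccccc1`, has S2 doubly bonded to C3, and C3 carries two phenyl rings and no hydrogen. On the right stands one molecule, `c1ccc([C:3]2(c3ccccc3)[O:4][N:9]3CCC[C@@H:5]3[S:2]2)cc1`, with no formal charges. Its new five-membered ring takes O4, N9 and C5 from the first molecule and S2 and C3 from the second. This ring shares C5-N9 with the ring of the nitrone, and the two rings are fused. C5 now carries S2, N9, its hydrogen and a methylene carbon, and the drawing gives it a defined configuration. N9 is bonded to O4, C5 and a methylene carbon. S2 links C3 to C5, and O4 links C3 to N9. C3 carries S2, O4 and both phenyl rings.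

Both levels are run on one set of geometries, from B3LYP-D3(BJ)/def2-SVP; all energies are electronic energies in the gas phase; a reaction energy is the difference between the separate, relaxed molecules of the two sides. This step's reaction energy reads -8.7 kcal/mol at B3LYP/def2-SVP and -19.5 kcal/mol at B3LYP-D3(BJ)/def2-SVP; that is a shift of -10.8 kcal/mol. Among the 40 steps counted for this class, the shift has a median of -7.9 kcal/mol, eight of ten from -9.8 kcal/mol to -6.5 kcal/mol; not among those counted, this step lies under that span. For a further step of this class, take 7.9 kcal/mol off its reaction energy at B3LYP/def2-SVP to estimate the one at B3LYP-D3(BJ)/def2-SVP, allowing 1.9 kcal/mol, as far as that span reaches from the median; what the margin covers is the shift's spread among the counted steps, not the error of either level. Worked on this step, -8.7 kcal/mol less 7.9 kcal/mol makes -16.6 kcal/mol, where B3LYP-D3(BJ)/def2-SVP gives -19.5 kcal/mol; 2.9 kcal/mol apart, outside the margin.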